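In `COC(OC)/[C:8](=[CH:10]/[N-:6][N+:3]#[C:9]C)[CH3:5]>>COC(OC)[C:8](/[CH:10]=[N:6]\[N:3]=[CH:9]\C)=[CH2:5]`, H5-C9 has to be made and H5-C5 has to be broken. As drawn, from left to right, this step is a [1,6] shift of hydrogen from a methyl group, cis to the dipole on the far carbon of the vinyl group, to the nitrile carbon of an N-vinyl nitrile imine, giving an azine. This shift is one of two rival steps of this nitrile imine, and this calculation does not show it to beat the other, ring closure to a 4H-pyrazole.

What does the reactant carry at the two carbons that exchange H5? C5 is a methyl carbon on C8, with H5 among its three hydrogens. C9 is the nitrile carbon, bonded to N3 and to a methyl group of its own, and it bears no hydrogen. C8 also bears the dimethoxymethyl group, and C10 bears one hydrogen and N6.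

Where do the formal charges stand? N6 carries the negative charge and N3 the positive one, and N3-C9 is drawn as a triple bond. In the product both nitrogens are neutral.

What happens to the bonds of the chain between C5 and C9? H5 passes from C5 to C9, and C5 is left as a methylene end. C5-C8 rises to a double bond. C8-C10 drops to a single bond, and C10-N6 rises to a double bond. N3-C9 is a double bond in the product, where C9 bears the former H5 and its methyl group.

A barrier is counted from the reactant at its lowest located minimum; one level serves throughout, B3LYP-D3(BJ)/def2-SVP, and the energies are electronic; no structure was relaxed in a solvent model: each such model acts on the gas-phase geometries as they are. For this step a barrier of 24.3 kcal/mol in the gas phase stands beside one of 24.7 kcal/mol in a conductor-like polarizable continuum model of acetonitrile, a shift of +0.4 kcal/mol with the change of medium. Taking the 99 counted steps of the class together, the shift of the barrier has -0.7 kcal/mol as its median and -1.1 kcal/mol to -0.3 kcal/mol as the span of eight in ten; this step, itself counted, lies above that span. If a further step of this class is in question, take 0.7 kcal/mol off its barrier in the gas phase to estimate the one in the conductor-like model of acetonitrile, the margin being 0.4 kcal/mol, the span's greatest distance from the median; the margin tells how well the one medium's barrier can stand in for the other's, nothing on the continuum model's accuracy; at 0.4 kcal/mol the margin is over half of the median's 0.7 kcal/mol: the rule says which way the barrier shifts rather than how far. This step's barrier by the rule is 24.3 kcal/mol less 0.7 kcal/mol, which is 23.6 kcal/mol, and the calculation in the conductor-like model of acetonitrile has 24.7 kcal/mol; the two lie 1.1 kcal/mol apart, outside the margin; without the 0.7 kcal/mol of the rule the gap is 0.4 kcal/mol, the smaller of the two: here the 0.7 kcal/mol takes the estimate further off.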